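How high is the barrier of this step, and what margin do I keep on a further step of its class?

The groups at the reacting atoms can be read straight off the reaction as drawn, `CO[B:4](OC)[CH2:6]/[CH:1]=[CH:5]/Cl.FC(F)C[CH:8]=[O:2]>>CO[B:4](OC)[O:2][C@@H:8](CC(F)F)[C@H:5](Cl)[CH:1]=[CH2:6]`. As drawn, from left to right, this step is an allylboration of an aldehyde.

Take the boron compound, `CO[B:4]([CH2:6]/[CH:1]=[CH:5]/Cl)OC`, to begin with. Its boron, B4, carries two methoxy groups and the methylene carbon C6. C6 is bonded to C1, C1 is joined by a double bond to C5, and C5 bears a chlorine and a hydrogen. Its partner is the aldehyde `[O:2]=[CH:8]CC(F)F`. There C8 is joined by a double bond to O2, and it carries one hydrogen and a methylene group that ends in a difluoromethyl group.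

Two bonds form, C5-C8 and B4-O2, and one breaks, C6-B4. C1-C6 rises to a double bond, C5-C1 drops to a single bond, and O2-C8 drops to a single bond. At the saddle point the reacting atoms B4, O2, C8, C5, C1 and C6 form a ring of six atoms, and the shape of that ring is a boat.

What is new in the product, `[CH2:6]=[CH:1][C@@H:5](Cl)[C@H:8](CC(F)F)[O:2][B:4](OC)OC`, can be told briefly. B4 now carries three oxygens, O2 among them. C8 bears O2, and C5 bears the chlorine and a vinyl group that ends in C6. Both C5 and C8 are stereocentres as drawn.

B3LYP-D3(BJ)/def2-SVP for energies, geometries and harmonic frequencies alike, ideal gases at 298.15 K and 1 atm each; in this class two molecules meet at the saddle point, and barriers count from the separated molecules. Zero-point energy, thermal enthalpy and entropy all change on the way up; the first two changes, and minus the temperature times the third, make the electronic barrier a free energy of activation. In free energy the barrier of this step reads 23.0 kcal/mol, in electronic energy 6.7 kcal/mol: they differ by the correction, +16.3 kcal/mol. By itself the entropy term is +15.8 kcal/mol: two molecules that moved freely are one unit at the saddle point, and that motion is now vibration. Among 56 steps of this class the correction runs from +16.3 kcal/mol to +18.2 kcal/mol in four cases of five, with +17.2 kcal/mol as its median; the step told here lies at the lower end of that range. A margin of 1.0 kcal/mol around the electronic barrier plus 17.2 kcal/mol took in at least four in five of these steps: keep it for a further step. Checked on this step itself: 23.9 kcal/mol from the rule, 23.0 kcal/mol from the calculation, a distance of 0.9 kcal/mol, inside the margin.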